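`C[CH:3]1[CH:8]=[N:7][O:6][CH2:1]1`

A: Take the ring of atoms in which the bonds change: C1, C3, C8, N7 and O6. In `C[CH:3]1[CH:8]=[N:7][O:6][CH2:1]1` they are joined in a cycle, with a methyl group on C3.

B: And the products?

A: `[N+:7](=[O:6])=[CH-:8]` and `C[CH:3]=[CH2:1]`. The whole step is `C[CH:3]1[CH:8]=[N:7][O:6][CH2:1]1>>[N+:7](=[O:6])=[CH-:8].C[CH:3]=[CH2:1]`.

B: Then two ring bonds go. Which ones?

A: C3-C8 breaks, and C1-O6 breaks. That cuts the molecule into a fragment of three atoms, C8, N7 and O6, and a fragment that keeps C3, C1 and the methyl group.

B: What happens between C3 and C1?

A: C3-C1 rises to a double bond. In the other fragment O6-N7 rises to a double bond as well, and the drawing puts a negative formal charge on C8 and a positive one on N7.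

B: And at the saddle point the reacting atoms form a ring of five atoms. Where were the saddle point and the minima on both sides optimised?

A: At B3LYP-D3(BJ)/def2-SVP, in the gas phase. Every other level is a single point on those structures.

B: Then my questions. How high is the barrier at the level of the geometries? What do the other two levels give for it? How much does the number move from one level to the next?

A: The convention comes before any energy: what follows is electronic energy at B3LYP-D3(BJ)/def2-SVP in the gas phase wherever nothing else is named, with each barrier counted from the minimum at the reactant end of the path.

B: Go on, level by level.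

A: For the opening of the ring the calculation finds a barrier of 53.5 kcal/mol in electronic energy above the minimum at the reactant end of the path at B3LYP-D3(BJ)/def2-SVP in the gas phase.

B: Next level.

A: There the same step has a barrier of 63.8 kcal/mol in electronic energy above the minimum at the reactant end of the path at M06-2X/def2-TZVP//B3LYP-D3(BJ)/def2-SVP in the gas phase.

B: And the third?

A: It comes out with a barrier of 63.9 kcal/mol in electronic energy above the minimum at the reactant end of the path at ωB97M-V/def2-TZVP//B3LYP-D3(BJ)/def2-SVP in the gas phase.

B: Now the two ends of the path. What separates them?

A: The level of the geometries gives a reaction energy of 37.5 kcal/mol in electronic energy between the minima at the two ends of the path at B3LYP-D3(BJ)/def2-SVP in the gas phase. The second level yields a reaction energy of 42.8 kcal/mol in electronic energy between the minima at the two ends of the path at M06-2X/def2-TZVP//B3LYP-D3(BJ)/def2-SVP in the gas phase. The third has a reaction energy of 45.0 kcal/mol in electronic energy between the minima at the two ends of the path at ωB97M-V/def2-TZVP//B3LYP-D3(BJ)/def2-SVP in the gas phase.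

B: Back to the barrier, and to its shifts, in the same order.

A: Set against B3LYP-D3(BJ)/def2-SVP, M06-2X/def2-TZVP//B3LYP-D3(BJ)/def2-SVP raises the barrier, counted from the minimum at the reactant end of the path, by 10.3 kcal/mol, both in electronic energy in the gas phase.

B: And the other one?

A: Set against B3LYP-D3(BJ)/def2-SVP, ωB97M-V/def2-TZVP//B3LYP-D3(BJ)/def2-SVP raises the barrier, counted from the minimum at the reactant end of the path, by 10.5 kcal/mol, both in electronic energy in the gas phase.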